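`Clc1ccc([C:5]#[N+:2][S-:7])cc1.C1CC1[C:4]#[CH:3]`

Which bonds have to be made, and which broken, among C5, C4, S7 and C3? Read them off the reaction as drawn: `Clc1ccc([C:5]#[N+:2][S-:7])cc1.C1CC1[C:4]#[CH:3]>>Clc1ccc(-[c:5]2[n:2][s:7][cH:3][c:4]2C2CC2)cc1`. As drawn, from left to right, this step is a 1,3-dipolar cycloaddition of a nitrile sulfide to an alkyne.

Take the left side. The nitrile sulfide `[S-:7][N+:2]#[C:5]c1ccc(Cl)cc1` contains a chain of three atoms, C5, N2 and S7. C5 is triple-bonded to N2, N2 carries the formal plus charge, and S7, at the end of the chain, carries the formal minus charge. What sits on C5? A para-chlorophenyl group. The partner, `[CH:3]#[C:4]C1CC1`, is an alkyne with its triple bond between C3 and C4. C3 carries a hydrogen, and C4 carries a cyclopropyl group, a three-membered carbon ring.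

Now the right side. The product `Clc1ccc(-[c:5]2[n:2][s:7][cH:3][c:4]2C2CC2)cc1` is an isothiazole, a five-membered ring with nitrogen and sulfur side by side, and it carries no formal charges. Which bonds are new? You can count two: C5-C4 forms, and S7-C3 forms. Is any bond gone? No pair of bonded atoms comes apart here. Write the ring with alternating single and double bonds, and you see C5-N2, a triple bond on the left, as a double bond on the right. The same goes for C4-C3. Where do the groups end up? The para-chlorophenyl group and the cyclopropyl group stand on neighbouring ring carbons, and C3, with its hydrogen, is bonded to sulfur.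

Each reaction energy is taken between the separate, relaxed molecules of the two sides; one set of geometries, optimised at B3LYP-D3(BJ)/def2-SVP, serves both levels; all energies are electronic energies in the gas phase. This step's reaction energy is -69.0 kcal/mol at B3LYP/def2-SVP and -78.3 kcal/mol at B3LYP-D3(BJ)/def2-SVP; that is a shift of -9.3 kcal/mol. For this class (396 counted steps), the shift has a median of -8.8 kcal/mol, eight of ten from -10.6 kcal/mol to -7.0 kcal/mol; this step, one of those counted, lies inside that span. Given a further step of the class, the reaction energy at B3LYP-D3(BJ)/def2-SVP is estimated as the one at B3LYP/def2-SVP less 8.8 kcal/mol, with a margin of 1.8 kcal/mol (how far the span above reaches from its median); that margin is on the change of level alone. Applied to this step, the rule turns -69.0 kcal/mol into -77.8 kcal/mol (less 8.8 kcal/mol); the calculation at B3LYP-D3(BJ)/def2-SVP has -78.3 kcal/mol, a gap of 0.5 kcal/mol, inside the margin.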